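Look at the reactant, `C/[C:7](O)=[C:9](\O)[CH:3](O)[CH:2]=O`, and read off what sits on the reacting atoms. C7 carries a methyl group and a hydroxyl group and is drawn with a double bond to C9. C9 has a hydroxyl group of its own and is joined to C3. C3 bears a hydrogen, a third hydroxyl group and the formyl carbon, C2. Now look at the product, `C[C:7](O)([CH:2]=O)/[C:9](O)=[CH:3]\O`. The formyl group stands on C7, and the double bond is drawn between C9 and C3.

Which bonds must change? C3-C2 breaks and C7-C2 forms. C9-C7 drops to a single bond, and C3-C9 rises to a double bond. No hydrogen moves. The four reacting atoms C2, C3, C9 and C7 form a ring of four atoms at the transition state.

What would you say from the drawing alone? The forecaster reasoned that the two hydroxyl groups on the double bond should make C7 a nucleophilic end, and it reasoned that the carbonyl carbon C2 should be electrophilic. It therefore expected C7-C2 to change before C3-C2. The forecaster pictured C2 bridging C3 and C7 at once, so it expected a transition state midway in structure. It thought the bridged arrangement should be costly, but it reasoned that the hydroxyl groups and the carbonyl group should both help, and its guess for the barrier was set accordingly. The path was expected to run to the product without any shelf on the way.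

Now walk along the path with me. Two conventions come with us. For the energies, unless something else is named, an energy here is an electronic energy at B3LYP-D3(BJ)/def2-SVP in the gas phase, and a barrier is counted from the minimum at the reactant end of the path. For the bonds, by bond order is meant the Wiberg bond order in the IAO basis.

Where do the atoms stand at the start of the stretch? Keep your eye on C2 and its two partners: 1% into the stretch of the path in which the bonds change, the electronic energy at B3LYP-D3(BJ)/def2-SVP in the gas phase stands at 20.4 kcal/mol above the minimum at the reactant end of the path; C7-C2 is 2.50 Å long (bond order 0.10), C3-C2 is 1.52 Å long (0.94).

How high is the top? There the calculation gives a barrier of 48.3 kcal/mol in electronic energy above the minimum at the reactant end of the path at B3LYP-D3(BJ)/def2-SVP in the gas phase. On the same geometry you also get a barrier of 48.0 kcal/mol in electronic energy above the minimum at the reactant end of the path at ωB97M-V/def2-TZVP//B3LYP-D3(BJ)/def2-SVP in the gas phase. As to the height, the blind forecast of 36.0 kcal/mol for the barrier in electronic energy above the minimum at the reactant end of the path at B3LYP-D3(BJ)/def2-SVP in the gas phase was 12.3 kcal/mol too low.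

And where on the path is that top? The blind forecast that the transition state would be central holds: judged by how far the bond changes have come, the transition state is central.

Next, go beyond the top and look at the same two bonds of C2 again: 73% into the stretch of the path in which the bonds change, the electronic energy at B3LYP-D3(BJ)/def2-SVP in the gas phase stands at 36.1 kcal/mol above the minimum at the reactant end of the path; C7-C2 is 1.62 Å long (bond order 0.83), C3-C2 is 2.10 Å long (0.28).

Does the molecule pause anywhere between the two ends? On the shape of the path, the blind forecast that the path would run in one stage holds: along the path the bonds change in one stage.

That leaves the sequence of the two bonds at C2: the forecast that C7-C2 would change before C3-C2 along the path has the numbers leaning its way: they put C7-C2 ahead, though not by enough on every measure for a firm call.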